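A: Take `Cc1ccc([C@H:3](C)[c:9]2[n:8][o:2][c:7](=O)[o:4]2)cc1>>Cc1ccc([C@H:3](C)[N:8]=[C:9]=[O:4])cc1.O=[C:7]=[O:2]`. C3-N8 has to form, while C3-C9, N8-O2 and C7-O4 have to break.

B: One bond made and three broken, then. What does the drawing show for the ring?

A: C9, N8, O2, C7 and O4 make up a five-membered ring, and C3 hangs on it at C9. C3 carries a methyl group and the methyl-substituted benzene ring, and both stay on it. On the right-hand side, C3 is bonded to N8, and N8, C9 and O4 form a chain. C9-O4 rises to a double bond. O2 and C7 leave with the carbonyl oxygen, and O2-C7 rises to a double bond.

B: What do we call this step?

A: As drawn, from left to right, this step is a loss of carbon dioxide from a dioxazolone to an isocyanate (the Lossen type).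

B: Where does the geometry come from?

A: The saddle point and the minima on both sides were optimised at B3LYP-D3(BJ)/def2-SVP in the gas phase. Every other level here is a single point on those geometries.

B: So the questions are these. How high is the barrier at the geometry's own level, what do the other levels give, and how far does each one lie from that first number?

A: Barriers are counted from the reactant at its lowest located minimum; unless something else is named they are given in electronic energy, in the gas phase, at B3LYP-D3(BJ)/def2-SVP. For this saddle point the calculation gives a barrier of 36.4 kcal/mol in electronic energy above the reactant at its lowest located minimum at B3LYP-D3(BJ)/def2-SVP in the gas phase.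

B: And the single points?

A: The first one gives a barrier of 36.8 kcal/mol in electronic energy above the reactant at its lowest located minimum at B3LYP/def2-SVP//B3LYP-D3(BJ)/def2-SVP in the gas phase. The second gives a barrier of 35.8 kcal/mol in electronic energy above the reactant at its lowest located minimum at B3LYP-D3(BJ)/6-31G(d)//B3LYP-D3(BJ)/def2-SVP in the gas phase.

B: And the other two single points?

A: The third single point has a barrier of 42.5 kcal/mol in electronic energy above the reactant at its lowest located minimum at M06-2X/6-311+G(d,p)//B3LYP-D3(BJ)/def2-SVP in the gas phase. The fourth has a barrier of 42.4 kcal/mol in electronic energy above the reactant at its lowest located minimum at PBE0-D3(BJ)/def2-TZVP//B3LYP-D3(BJ)/def2-SVP in the gas phase.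

B: Now the reaction energies, in the same order.

A: The geometry's own level has a -39.6 kcal/mol reaction energy in electronic energy between the separate, relaxed molecules of the two sides at B3LYP-D3(BJ)/def2-SVP in the gas phase. The first single point yields a -43.4 kcal/mol reaction energy in electronic energy between the separate, relaxed molecules of the two sides at B3LYP/def2-SVP//B3LYP-D3(BJ)/def2-SVP in the gas phase. The second yields a -35.2 kcal/mol reaction energy in electronic energy between the separate, relaxed molecules of the two sides at B3LYP-D3(BJ)/6-31G(d)//B3LYP-D3(BJ)/def2-SVP in the gas phase. The third yields a -40.3 kcal/mol reaction energy in electronic energy between the separate, relaxed molecules of the two sides at M06-2X/6-311+G(d,p)//B3LYP-D3(BJ)/def2-SVP in the gas phase. The fourth yields a -35.3 kcal/mol reaction energy in electronic energy between the separate, relaxed molecules of the two sides at PBE0-D3(BJ)/def2-TZVP//B3LYP-D3(BJ)/def2-SVP in the gas phase.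

B: Back to the barrier. How far does each single point lie from the geometry's own number?

A: Going from B3LYP-D3(BJ)/def2-SVP to B3LYP/def2-SVP//B3LYP-D3(BJ)/def2-SVP, in electronic energy in the gas phase, moves the barrier, counted from the reactant at its lowest located minimum, by 0.4 kcal/mol, which counts as about the same.

B: And the second?

A: In that case, going from B3LYP-D3(BJ)/def2-SVP to B3LYP-D3(BJ)/6-31G(d)//B3LYP-D3(BJ)/def2-SVP, in electronic energy in the gas phase, moves the barrier, counted from the reactant at its lowest located minimum, by 0.6 kcal/mol, which counts as about the same.

B: The remaining two?

A: For the third, going from B3LYP-D3(BJ)/def2-SVP to M06-2X/6-311+G(d,p)//B3LYP-D3(BJ)/def2-SVP, in electronic energy in the gas phase, raises the barrier, counted from the reactant at its lowest located minimum, by 6.2 kcal/mol. For the fourth, going from B3LYP-D3(BJ)/def2-SVP to PBE0-D3(BJ)/def2-TZVP//B3LYP-D3(BJ)/def2-SVP, in electronic energy in the gas phase, raises the barrier, counted from the reactant at its lowest located minimum, by 6.1 kcal/mol.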